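`C[C:8]#[N+:9][O-:1].C/[CH:3]=[N:6]/C`

Five reacting atoms, C8, N9, O1, C3 and N6, make up the ring in which the bonds change at the saddle point of this step: `C[C:8]#[N+:9][O-:1].C/[CH:3]=[N:6]/C>>C[C:8]1=[N:9][O:1][C@@H:3](C)[N:6]1C`. The step drawn here, read from left to right, is a 1,3-dipolar cycloaddition of a nitrile oxide to an imine. The nitrile oxide, `C[C:8]#[N+:9][O-:1]`, is drawn as an unbranched chain of C8, N9 and O1, with a methyl group on C8. C8 is triply bonded to N9, and N9 is singly bonded to O1. N9 carries a formal positive charge and O1 a formal negative charge. The imine, `C/[CH:3]=[N:6]/C`, has a double bond between C3 and N6 and carries no formal charge. C3 bears one hydrogen and a methyl group, N6 bears a methyl group, and these two methyl groups are drawn on opposite sides of the double bond. One molecule of each partner enters the step, and every atom of both appears in the product. Two bonds form between the molecules. C8-N6 forms, joining the carbon end of the nitrile oxide to the nitrogen of the imine. O1-C3 forms, joining the oxygen end of the nitrile oxide to the carbon of the imine. C8-N9 drops to a double bond, and N6-C3 drops to a single bond. N9-O1 is drawn as a single bond on both sides of the arrow, and N9 receives no new partner. The product, `C[C:8]1=[N:9][O:1][C@@H:3](C)[N:6]1C`, contains a new five-membered ring, with three ring atoms from the nitrile oxide and two from the imine, and no atom in it carries a formal charge. C3 now bears hydrogen, its methyl group, O1 and N6, and is drawn as a stereocentre of one configuration. In this class two molecules meet at the saddle point; level, geometries and harmonic frequencies: B3LYP-D3(BJ)/def2-SVP, gas phase; both barriers count from the separated molecules. Vibrations keep half a quantum each even at absolute zero: the zero-point energy; its change on the way to the saddle point goes into the barrier. In electronic energy 8.0 kcal/mol, with zero-point energy 8.8 kcal/mol: this reaction's correction comes to +0.8 kcal/mol. Four in five of 57 counted reactions of the class show a correction from +0.5 kcal/mol to +1.4 kcal/mol, median +0.8 kcal/mol. A margin of 0.6 kcal/mol around the electronic barrier plus 0.8 kcal/mol took in at least four in five of these reactions: keep it for a further reaction. Here: 8.8 kcal/mol by the sum, 8.8 kcal/mol by the calculation: 0.0 kcal/mol apart, inside the margin.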